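`C/[N:3]=[CH:2]/[CH:1]=[CH:9]\[O:6][C:4](=O)c1ccc(F)cc1`

N3-C4 has to be made and O6-C4 has to be broken in `C/[N:3]=[CH:2]/[CH:1]=[CH:9]\[O:6][C:4](=O)c1ccc(F)cc1>>C[N:3](/[CH:2]=[CH:1]\[CH:9]=[O:6])[C:4](=O)c1ccc(F)cc1`. The step drawn here, read from left to right, is a 1,5-shift of an acyl group from oxygen to nitrogen. The reactant is one open chain, an imine at one end and an enol ester at the other. N3 carries a methyl group and is double-bonded to C2. C2 has one hydrogen and a single bond to C1, and C1 is double-bonded to C9, with one hydrogen on each. C9 carries O6, the ester oxygen, and O6 is tied to the acyl carbon C4. C4 has its carbonyl oxygen and a phenyl ring, and that ring carries fluorine para to C4. Note for later: O6, C9, C1, C2 and N3 make a chain of five atoms with O6 and N3 at its ends, and C4 starts out attached at the O6 end. As drawn, the methyl group and C1 are trans across the N3-C2 double bond, and C2 and O6 are cis across the C1-C9 double bond. Along the chain, N3-C2 drops to a single bond, C2-C1 rises to a double bond, C1-C9 drops to a single bond and C9-O6 rises to a double bond. New in the product are an amide and an aldehyde: N3 now bears the methyl group, C2 and the acyl carbon C4, and O6 is now the aldehyde oxygen on C9. Counted from the reactant at its lowest located minimum: electronic energies, gas phase, geometries from B3LYP-D3(BJ)/def2-SVP throughout. At B3LYP-D3(BJ)/def2-SVP this step's barrier is 13.1 kcal/mol, at B3LYP-D3(BJ)/def2-TZVP 15.3 kcal/mol: a move by +2.2 kcal/mol. The 146 steps of its class computed alike show +2.0 kcal/mol in the median for that change, eight of ten between +0.8 kcal/mol and +2.7 kcal/mol: this step lies inside that span. In eight of ten or more of these steps the class's median, added to the barrier at B3LYP-D3(BJ)/def2-SVP, gave the barrier at B3LYP-D3(BJ)/def2-TZVP to within 1.2 kcal/mol: on a next step of the class computed alike allow for that much. This step's own barriers, 13.1 kcal/mol at B3LYP-D3(BJ)/def2-SVP and 15.3 kcal/mol at B3LYP-D3(BJ)/def2-TZVP, differ by 2.2 kcal/mol; the class's median added gives a sum of 15.1 kcal/mol, 0.2 kcal/mol away: within the allowance. This step is itself among the 146 steps counted.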